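What stands on the atoms that must react? In `C=C[C:7]#[N+:6][O-:2]` the chain runs C7, N6, O2. A triple bond joins C7 to N6, N6 bears a positive charge, and O2 bears a negative one and is bonded to N6 alone. C7 carries a vinyl group. In `C[C:3]1=[CH:8]C1` a three-membered ring holds a double bond between C3 and C8. C3 carries a methyl group, C8 carries a hydrogen, and the third ring atom is a methylene group.

Which bonds can form? The chain has two different ends and the double bond has two different ends, so two pairings exist. On the methyl-bearing carbon at oxygen path, C7-C8 and O2-C3 form: `C=C[C:7]#[N+:6][O-:2].C[C:3]1=[CH:8]C1>>C=C[C:7]1=[N:6][O:2][C@:3]2(C)C[C@H:8]12`. This gives `C=C[C:7]1=[N:6][O:2][C@:3]2(C)C[C@H:8]12`. On the methyl-bearing carbon at carbon path, C7-C3 and O2-C8 form: `C=C[C:7]#[N+:6][O-:2].C[C:3]1=[CH:8]C1>>C=C[C:7]1=[N:6][O:2][C@@H:8]2C[C@:3]12C`. This gives `C=C[C:7]1=[N:6][O:2][C@@H:8]2C[C@:3]12C`. On each path C7-N6 drops to a double bond and C3-C8 drops to a single bond, and the reacting atoms form a ring of five atoms at the transition state.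

Which pairing should have the lower barrier? The forecaster reasoned that O2 would be the small end of the chain and that C7 would be the end with a substituent. It thought that C7 should go to the hydrogen-bearing C8, while O2 could sit at the methyl-bearing C3. The forecaster argued that the methyl group would act as a mild donor. It reasoned that the filled orbital of the alkene would have its larger lobe at C8 and that the empty orbital of the chain would have its larger lobe at C7. The forecaster expected that the methyl-bearing carbon at oxygen path would have the lower barrier. The forecaster reasoned that a small methyl group on so reactive a ring would limit the gap between the two barriers.

The level is ωB97M-V/def2-TZVP//B3LYP-D3(BJ)/def2-SVP in the gas phase and the energies are given in electronic energy, unless something else is named; a barrier is counted from the separated molecules. On the two barriers, the blind forecast that the methyl-bearing carbon at oxygen path would have the lower barrier holds: the barrier in electronic energy above the separated molecules at ωB97M-V/def2-TZVP//B3LYP-D3(BJ)/def2-SVP in the gas phase on the methyl-bearing carbon at carbon path, 13.6 kcal/mol, is higher than that on the methyl-bearing carbon at oxygen path, 9.6 kcal/mol. The blind forecast of 2.2 kcal/mol for the gap by which the methyl-bearing carbon at oxygen path would lie below the other, both barriers taken in electronic energy above the separated molecules at ωB97M-V/def2-TZVP//B3LYP-D3(BJ)/def2-SVP in the gas phase, came out 1.8 kcal/mol too small, which counts as a hit.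

How do the two paths stand side by side? In the calculation, the barrier in electronic energy above the separated molecules at ωB97M-V/def2-TZVP//B3LYP-D3(BJ)/def2-SVP in the gas phase of the methyl-bearing carbon at oxygen path lies 4.0 kcal/mol below that of the methyl-bearing carbon at carbon path. With both barriers in hand, the methyl-bearing carbon at oxygen path is favoured over the methyl-bearing carbon at carbon path, of the paths computed.

How far has each transition state come along its path? Charges are IAO charges and bond orders are Wiberg bond orders in the IAO basis, at B3LYP-D3(BJ)/def2-SVP. The transition state is early in both paths. The two paths are about the same in the mean share of their change in bond order that the two forming bonds have made and the charge on C7, all at the transition state.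

Where, then, do the two saddle points differ? One place to look is the pair of forming bonds: the synchronicity at the transition state of the methyl-bearing carbon at carbon path, 0.91, is larger than that at the transition state of the methyl-bearing carbon at oxygen path, 0.83. Another place is the oxygen end of the chain: the charge on O2 at the transition state of the methyl-bearing carbon at oxygen path, -0.32 e, is more negative than that at the transition state of the methyl-bearing carbon at carbon path, -0.29 e. The two alkene carbons show -0.20 e on C8 at the transition state of the methyl-bearing carbon at oxygen path and 0.06 e on C3. Across the fork, the same pair shows -0.02 e on C3 at the transition state of the methyl-bearing carbon at carbon path and -0.13 e on C8.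

What do the products look like? Each holds a five-membered ring of C7, N6, O2, C3 and C8, fused to the three-membered ring at C3-C8. They differ in the neighbour of the methyl-bearing C3, which is O2 on one path and C7 on the other. Between the two sides of each reaction, the reaction energy in electronic energy between the separate, relaxed molecules of the two sides at ωB97M-V/def2-TZVP//B3LYP-D3(BJ)/def2-SVP in the gas phase on the methyl-bearing carbon at carbon path, -72.4 kcal/mol, is higher than that on the methyl-bearing carbon at oxygen path, -76.0 kcal/mol.

What do the same two transition states show at the geometry's own level? The barrier in electronic energy above the separated molecules at B3LYP-D3(BJ)/def2-SVP in the gas phase on the methyl-bearing carbon at oxygen path, 5.5 kcal/mol, is lower than that on the methyl-bearing carbon at carbon path, 9.2 kcal/mol.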